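Question: in the step `FC(F)[C:7]#[N+:2][S-:6].CC[C:4]#[C:5]C(=O)OC>>CC[c:4]1[s:6][n:2][c:7](C(F)F)[c:5]1C(=O)OC`, which bonds change between which atoms, and what barrier does the calculation give?

The difluoromethyl group sits on C7 of the nitrile sulfide `FC(F)[C:7]#[N+:2][S-:6]`, while the ethyl group sits on C4 and the methyl ester group on C5 of the alkyne `CC[C:4]#[C:5]C(=O)OC`. The step drawn here, read from left to right, is a 1,3-dipolar cycloaddition of a nitrile sulfide to an alkyne.

The nitrile sulfide is a chain of three atoms, C7, N2 and S6. C7 and N2 are joined by a triple bond as drawn, N2 carries the formal positive charge, and S6, bonded to N2, carries the formal negative charge. The carbon of the difluoromethyl group bears two fluorines and one hydrogen. The alkyne offers C4 and C5, also joined by a triple bond. C4 bears the methylene end of the ethyl group, C5 bears the carbonyl carbon of the ester, and neither alkyne carbon carries a hydrogen.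

Two bonds form in this step. C7-C5 joins the carbon end of the nitrile sulfide to the alkyne carbon with the ester, and S6-C4 joins the sulfur end to the alkyne carbon with the ethyl group. Every atom of both reactants is present in the product. C7-N2 and C5-C4, triple bonds in the reactants, are ring bonds in the product. The product `CCc1snc(C(F)F)c1C(=O)OC` is a neutral isothiazole with a new five-membered ring.

Barriers from the complex of the two partners, in electronic energy, in the gas phase, on geometries optimised at B3LYP-D3(BJ)/def2-SVP. From the separated molecules this step's barrier at B3LYP-D3(BJ)/def2-SVP reads 0.5 kcal/mol; they first bind to a complex 11.7 kcal/mol below them, and from that complex the barriers here are counted. One caution: in a basis of this size each partner borrows the other's basis functions once the two are close, which lowers the complex and the transition state by a few kcal/mol against the separated molecules (basis-set superposition). 0.0 kcal/mol: by so much this step's barrier moves from B3LYP-D3(BJ)/def2-SVP, 12.2 kcal/mol, to B3LYP-D3(BJ)/def2-TZVP, 12.2 kcal/mol. The 363 steps of its class computed alike show +0.5 kcal/mol in the median for that change, eight of ten between -0.4 kcal/mol and +1.0 kcal/mol: this step lies inside that span. A small median move, +0.5 kcal/mol: what counts on a next step of this class computed alike is the allowance, 0.9 kcal/mol around the barrier at B3LYP-D3(BJ)/def2-SVP with the median added: it held in eight of ten or more of these steps. On this step itself 12.2 kcal/mol with the median added gives 12.7 kcal/mol, 0.5 kcal/mol from the 12.2 kcal/mol at B3LYP-D3(BJ)/def2-TZVP: within that allowance; with nothing added the two barriers lie 0.0 kcal/mol apart; this step is one of the 363 steps counted.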